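`C/[CH:8]=[C:2](/O)[N:4]=[CH2:1]`

Student: What does it do to the ring closure if the group on C2 is a hydroxy group and not a carbamoyl group?

Tutor: Start with the drawings. The hydroxy member is `C/[CH:8]=[C:2](/O)[N:4]=[CH2:1]` and the carbamoyl member is `C/[CH:8]=[C:2](/C(N)=O)[N:4]=[CH2:1]`. Both hold the same chain of four atoms: the methylene end C1, then N4, then C2, then C8, which bears a methyl group. The new bond C8-C1 forms between the two ends of that chain, and a four-membered ring results, as in `C/[CH:8]=[C:2](/O)[N:4]=[CH2:1]>>C[C@H:8]1[CH2:1][N:4]=[C:2]1O`. The varied group sits on C2. That atom is an inner atom of the chain, directly joined to C8 and to N4, and it takes no part in the new bond itself.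

From the structures alone, the forecaster reasoned that the carbamoyl group would stabilise the open chain through its overlap with the alkene. It thought that this overlap would be given up as the chain ends twist toward each other. For the hydroxy group, the forecaster argued that its oxygen lone pair would help the developing ring and not the starting chain. It therefore expected the hydroxy member to have the lower barrier, with a clear gap between the two.

Before any energy, the convention: the level is ωB97M-V/def2-TZVP//B3LYP-D3(BJ)/def2-SVP in the gas phase and the energies are given in electronic energy, unless something else is named; a barrier is counted from the minimum at the reactant end of the path. On the question of which member: the blind forecast that the hydroxy member would have the lower barrier holds: the barrier in electronic energy above the minimum at the reactant end of the path at ωB97M-V/def2-TZVP//B3LYP-D3(BJ)/def2-SVP in the gas phase for the hydroxy member, 36.6 kcal/mol, is lower than that for the carbamoyl member, 43.1 kcal/mol. Set side by side, the barrier in electronic energy above the minimum at the reactant end of the path at ωB97M-V/def2-TZVP//B3LYP-D3(BJ)/def2-SVP in the gas phase of the hydroxy member lies 6.5 kcal/mol below that of the carbamoyl member. The blind forecast of 3.0 kcal/mol for the gap by which the hydroxy member would lie below the other, both barriers taken in electronic energy above the minimum at the reactant end of the path at ωB97M-V/def2-TZVP//B3LYP-D3(BJ)/def2-SVP in the gas phase, came out 3.5 kcal/mol too small.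

Now look at the two saddle points. As to their place on the path, the transition state is central in both members. The bond to ask about is the closing one, and in the optimised structures C8-C1 at the transition state of the carbamoyl member, 2.15 Å, is shorter than that bond at the transition state of the hydroxy member, 2.21 Å.

Where does each step end? For the two rings, the reaction energy in electronic energy between the minima at the two ends of the path at ωB97M-V/def2-TZVP//B3LYP-D3(BJ)/def2-SVP in the gas phase for the hydroxy member, -8.9 kcal/mol, is lower than that for the carbamoyl member, 1.5 kcal/mol.

A look at the geometry's own level comes at the end. There the hydroxy member has a barrier of 36.9 kcal/mol in electronic energy above the minimum at the reactant end of the path at B3LYP-D3(BJ)/def2-SVP in the gas phase for the hydroxy member. The carbamoyl member shows a barrier of 44.3 kcal/mol in electronic energy above the minimum at the reactant end of the path at B3LYP-D3(BJ)/def2-SVP in the gas phase for the carbamoyl member.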